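`CC(=O)[N:1]1[CH:8]=[C:2](C(F)(F)F)[CH2:9]1`

The bond that has to break is N1-C9, in `CC(=O)[N:1]1[CH:8]=[C:2](C(F)(F)F)[CH2:9]1>>CC(=O)/[N:1]=[CH:8]/[C:2](C(F)(F)F)=[CH2:9]`. The step drawn here, read from left to right, is a ring opening of N-acyl-2-azetines to N-acyl-1-azadienes. Between atoms that were apart, nothing new forms.

Reading the drawing, the ring has four atoms: N1, C8, C2 and C9. N1 carries the acetyl group, C2 carries the trifluoromethyl group, C8 has one hydrogen, and C9 is a methylene with two hydrogens. C9 is the ring carbon that N1 gives up. Across the arrow, N1-C8 rises to a double bond, C2-C9 rises to a double bond, and C8-C2 drops to a single bond. So the whole step is one bond breaking while the double bond of the ring gives way to two double bonds in the chain.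

Note to self on bookkeeping: bond orders are Wiberg bond orders in the IAO basis and charges are IAO charges, at B3LYP-D3(BJ)/def2-SVP. Open questions: how long is N1-C9 at the saddle point, how far has it gone, and where do the three neighbouring ring bonds stand at that moment?

The breaking bond comes first, with N1-C9 at 1.48 Å at the reactant end of the path and N1-C9 at 2.06 Å at the transition state. In terms of order, the saddle point has N1-C9 with a bond order of 0.55, and N1-C9 stands at 47% of its change in bond order. Around the rest of the ring, the same structure has N1-C8 with a bond order of 1.44, C2-C9 with a bond order of 1.31 and C8-C2 with a bond order of 1.43.

Where does that put the saddle point between the two ends? The saddle point is central. And is there any intermediate stop along the way? The path runs in one stage.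

Which end of N1-C9 takes up charge as it stretches? The nitrogen end shows N1 with a charge of -0.16 e at the reactant end of the path and N1 with a charge of -0.24 e at the transition state. The carbon end shows C9 with a charge of -0.12 e at the reactant end of the path and C9 with a charge of -0.10 e at the transition state.

Now the energy, starting with the convention: unless something else is named, barriers are counted from the reactant at its lowest located minimum and given in electronic energy, in the gas phase, at ωB97M-V/def2-TZVP//B3LYP-D3(BJ)/def2-SVP. How high is the climb? The calculation has a 37.2 kcal/mol barrier at ωB97M-V/def2-TZVP//B3LYP-D3(BJ)/def2-SVP in the gas phase, in electronic energy, above the reactant at its lowest located minimum. And where does the step end? Its end point comes with a -9.5 kcal/mol reaction energy at ωB97M-V/def2-TZVP//B3LYP-D3(BJ)/def2-SVP in the gas phase, in electronic energy, between the reactant and the product, each at its lowest located minimum.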